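B: How close must the two reacting ends of this chain come at the saddle point?

A: The step as drawn is `C[C:7](=[CH2:5])[CH-:4][N+:2](c1cccc([N+](=O)[O-])c1)=[CH2:3]>>C[C:7]1=[CH:4][N:2](c2cccc([N+](=O)[O-])c2)[CH2:3][CH2:5]1`.

A: As drawn, from left to right, this step is a 1,5-electrocyclisation of a C-vinyl azomethine ylide.

B: Which bonds have to change?

A: C3-C5 forms. N2-C3 drops to a single bond, C7-C5 drops to a single bond, and C4-C7 rises to a double bond. The product holds a five-membered ring.

B: What sits on or next to the reacting atoms?

A: N2 carries a benzene ring with a nitro group in the meta position, and C7 carries a methyl group. N2 bears the formal positive charge, C4 the formal negative one.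

B: C3 and C5 are both methylene ends. What charge does each carry, at the start and at the saddle point?

A: By bond order is meant the Wiberg bond order in the IAO basis, by charge the IAO charge, at B3LYP-D3(BJ)/def2-SVP. The calculation places -0.34 e on C3 at the reactant end of the path and -0.28 e on C3 at the transition state. At the other end of the new bond it places -0.36 e on C5 at the reactant end of the path and -0.34 e on C5 at the transition state.

B: Now my opening question: what separates the two ends?

A: The optimised structure has a C3-C5 distance of 2.54 Å, set against a C3-C5 distance of 1.55 Å at the product end of the path.

B: How far has each bond come there?

A: The new bond shows a bond order of 0.41 for C3-C5 at the transition state, and the bond to nitrogen shows a bond order of 1.27 for N2-C3. The other two show a bond order of 1.45 for C4-C7 and a bond order of 1.45 for C7-C5. C3-C5 has made 30% of its change in bond order.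

B: Where does that place the saddle point on the path?

A: The transition state is early, and the path runs in one stage.

B: How high is the barrier?

A: Energies are given in electronic energy with zero-point energy at ωB97M-V/def2-TZVP//B3LYP-D3(BJ)/def2-SVP in the gas phase, unless something else is named, and a barrier is counted from the minimum at the reactant end of the path. The calculation gives a barrier of 7.7 kcal/mol at ωB97M-V/def2-TZVP//B3LYP-D3(BJ)/def2-SVP in the gas phase, in electronic energy with zero-point energy, above the minimum at the reactant end of the path.

B: And where does the step end?

A: The computed path ends with a -49.9 kcal/mol reaction energy at ωB97M-V/def2-TZVP//B3LYP-D3(BJ)/def2-SVP in the gas phase, in electronic energy with zero-point energy, between the minima at the two ends of the path.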